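`[CH:3]#[N+:1][O-:4].CO[C:5]1=[CH:2]C(=O)CCC1`

Which carbon of the ring double bond takes C3 of `[CH:3]#[N+:1][O-:4]`, and which takes O4?

Start with what is drawn. `[CH:3]#[N+:1][O-:4]` is a chain of three heavy atoms, C3, N1 and O4, with a formal plus on N1, a formal minus on O4 and C3-N1 drawn as a triple bond. C3 also carries a hydrogen. `CO[C:5]1=[CH:2]C(=O)CCC1` has a six-membered ring with C2-C5 as its one ring double bond. C5 carries the methoxy group. C2 carries a hydrogen and is bonded to the ketone carbon.

Two pairings are open. On path 2, C3-C2 and O4-C5 form: `[CH:3]#[N+:1][O-:4].CO[C:5]1=[CH:2]C(=O)CCC1>>CO[C@@:5]12CCCC(=O)[C@@H:2]1[CH:3]=[N:1][O:4]2`. Here O4 lands on the carbon with the methoxy group, and C3 lands next to the ketone carbon. On path 1, C3-C5 and O4-C2 form: `[CH:3]#[N+:1][O-:4].CO[C:5]1=[CH:2]C(=O)CCC1>>CO[C@@:5]12CCCC(=O)[C@@H:2]1[O:4][N:1]=[CH:3]2`. Here the two atoms swap places, and O4 lands next to the ketone carbon. In both products C2-C5 drops to a single bond, C3-N1 is drawn as a double bond, and a new five-membered ring shares C2 and C5 with the old six-membered ring. The products are `CO[C@@]12CCCC(=O)[C@@H]1C=NO2` and `CO[C@]12C=NO[C@H]1C(=O)CCC2`.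

Open for now: how high is each barrier, and what differs between the two transition states?

A note for later reading: by bond order is meant the Wiberg bond order in the IAO basis, by charge the IAO charge, at B3LYP-D3(BJ)/def2-SVP.

Take path 2 to begin with. At its transition state the reacting atoms form a ring of five atoms: C3, N1, O4, C5 and C2. C3-C2 has covered 31% of the way to its product bond order at the transition state of path 2, and O4-C5 has covered 17% of the way to its product bond order.

Then path 1, again with a ring of five atoms at the transition state, now C3, N1, O4, C2 and C5. The two new bonds here are C3-C5 and O4-C2. C3-C5 has covered 42% of the way to its product bond order at the transition state of path 1, and O4-C2 has covered 25% of the way to its product bond order. Which of the two has come further on this path? C3-C5 is further along than O4-C2 at the transition state of path 1. And where do the saddle points stand along their paths? The transition state is early in both paths.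

Now the heights, both from one common zero. For the conventions: unless something else is named, an energy here is an electronic energy at ωB97M-V/def2-TZVP on geometries from B3LYP-D3(BJ)/def2-SVP in the gas phase, and a barrier is counted from the separated molecules. In the calculation, from path 2 to path 1 the barrier in electronic energy above the separated molecules at ωB97M-V/def2-TZVP//B3LYP-D3(BJ)/def2-SVP in the gas phase goes up by 9.5 kcal/mol, from 14.3 kcal/mol to 23.8 kcal/mol. Path 2 is favoured over path 1, of the paths computed. One more pair of barriers belongs in these notes: the barrier in electronic energy above the separated molecules at B3LYP-D3(BJ)/def2-SVP in the gas phase on path 1, 18.7 kcal/mol, is higher than that on path 2, 9.9 kcal/mol.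

What about the product sides? The reaction energy in electronic energy between the separate, relaxed molecules of the two sides at ωB97M-V/def2-TZVP//B3LYP-D3(BJ)/def2-SVP in the gas phase on path 1, -32.6 kcal/mol, is higher than that on path 2, -44.4 kcal/mol.

Back to the transition states, atom by atom, starting with the carbon of the three-atom chain. The charge on C3 at the transition state of path 2, -0.11 e, is more positive than that at the transition state of path 1, -0.14 e. On path 2 the ring carbons show C2 with a charge of -0.26 e at the transition state of path 2 and C5 with a charge of 0.27 e. On path 1 they show C2 with a charge of -0.22 e at the transition state of path 1 and C5 with a charge of 0.21 e. That leaves the oxygen of the chain, the atom that bonds to a different ring carbon on each path. The charge on O4 at the transition state of path 2, -0.39 e, is more negative than that at the transition state of path 1, -0.28 e.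

Does the charge on O4 at the transition state go along with the barrier here?

In this pair the lower barrier in electronic energy above the separated molecules at ωB97M-V/def2-TZVP//B3LYP-D3(BJ)/def2-SVP in the gas phase goes with the more negative charge on O4 at the transition state.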